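What the forecaster had in front of it: the structures, the bonds that change, the level, the medium and what was asked. What it lacked: every number of the calculation. The step on the page is `C/[N+:1]([CH2-:2])=[CH:8]/C.COC(=O)C[C:6]#[C:5]C>>COC(=O)C[C:6]1=[C:5](C)[CH2:2][N:1](C)[C@@H:8]1C`. The step drawn here, read from left to right, is a 1,3-dipolar cycloaddition of an azomethine ylide to an alkyne. Partner A is `[CH2-:2]/[N+:1](C)=[CH:8]\C`, which bears N1, C2 and C8, and partner B is `C[C:5]#[C:6]CC(=O)OC`, which bears C5 and C6.

Reading the drawing comes next. In partner A, N1 carries a formal positive charge and a methyl group. C2 is a bare methylene end with a formal negative charge, and C8 sits double-bonded to N1 and carries a methyl group of its own. In partner B, C5 and C6 are joined by the triple bond; C5 carries a methyl group and C6 a methylene that bears the ester group. Two bonds form, C8-C6 and C2-C5, and they close a ring of five atoms: N1, C2, C5, C6 and C8. In the drawn product C8-N1 drops to a single bond and C6-C5 is a double bond.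

Now the forecaster's line of thought. The forecaster reasoned that partner B was unactivated since its ester stood one carbon away from the triple bond and could not conjugate with it. The forecaster thought partner A was unactivated too, with only alkyl groups on N1 and C8. It reasoned that the electronic part of the barrier should therefore not be small, with neither a strongly lowered acceptor orbital nor a strongly raised donor orbital on offer, but it was mistaken about the donor orbital, which lies high in an azomethine ylide with only alkyl groups. Joining two molecules into one should then add an entropic penalty to the free energy barrier. The forecaster expected the two forming bonds to differ. It expected C2-C5 to be the shorter one because C2 should be the more electron-rich end of partner A and carried no methyl group. It expected C8-C6 to be the longer one because C8 carried a methyl group and had to approach C6 with its ester-bearing methylene. The forecaster concluded that the transition state should be central, and it reasoned that both new bonds would still stand away from their final lengths.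

How high is the climb? Convention for everything that comes now: unless something else is named, barriers are counted from the separated molecules and given in free energy (low modes after Grimme, 1 M), in the gas phase, at ωB97M-V/def2-TZVP//B3LYP-D3(BJ)/def2-SVP. The calculation gives a barrier that comes to 16.6 kcal/mol in free energy (low modes after Grimme, 1 M) above the separated molecules at ωB97M-V/def2-TZVP//B3LYP-D3(BJ)/def2-SVP in the gas phase. The blind forecast of 29.0 kcal/mol for the barrier in free energy (low modes after Grimme, 1 M) above the separated molecules at ωB97M-V/def2-TZVP//B3LYP-D3(BJ)/def2-SVP in the gas phase lies 12.4 kcal/mol over the calculated value. Over the whole step it has a reaction energy of -67.0 kcal/mol in free energy (low modes after Grimme, 1 M) between the separate, relaxed molecules of the two sides at ωB97M-V/def2-TZVP//B3LYP-D3(BJ)/def2-SVP in the gas phase.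

On to the frontier orbitals of the two partners, where the gap from the HOMO of partner A to the LUMO of partner B at B3LYP-D3(BJ)/def2-SVP, 4.2 eV, is smaller than the gap from the HOMO of partner B to the LUMO of partner A at B3LYP-D3(BJ)/def2-SVP, 7.0 eV. Distortion has its price as well, and here the electronic distortion energy of partner B at B3LYP-D3(BJ)/def2-SVP in the gas phase, 10.1 kcal/mol, is larger than that of partner A, 7.3 kcal/mol. The distorted partners then meet with an electronic interaction energy of -19.1 kcal/mol between the two distorted partners at the transition state at B3LYP-D3(BJ)/def2-SVP in the gas phase.

Where do the two new bonds stand at the saddle point? For the bond at C8, the optimised structure has a C8-C6 distance of 2.50 Å at the transition state. The forecast of 2.45 Å for C8-C6 is 0.05 Å shorter than the calculated value and counts as a hit. The bond at C2 comes in with a C2-C5 distance of 2.43 Å. The forecast of 2.25 Å for C2-C5 is 0.18 Å shorter than the calculated value. For scale, the product end carries a C8-C6 distance of 1.52 Å at the product end of the path and a C2-C5 distance of 1.51 Å.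

How far have the bonds come by bond order? The bond orders are of Wiberg's kind, in the IAO basis and the charges are IAO charges, at B3LYP-D3(BJ)/def2-SVP. The two new bonds show a C8-C6 bond order of 0.21 at the transition state and a C2-C5 bond order of 0.24. The bonds of the partners stand at a C8-N1 bond order of 1.33, a C2-N1 bond order of 1.32 and a C6-C5 bond order of 2.54. Charge has moved as well: partner A has given up 0.15 e of charge at the transition state, and partner B has taken up 0.15 e of charge at the transition state. The step also comes with a synchronicity of 0.95 at the transition state. The two forming bonds have made 22% of their change in bond order on average at the transition state. The blind forecast that the transition state would be central does not hold: this is an early transition state.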